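The starting ether `CC(C)(C)/[CH:6]=[CH:2]/[O:9][CH2:5]/[CH:1]=[CH:4]\C` is an open chain in which O9 joins two unsaturated arms. On one side O9 is bonded to C2, which is doubly bonded to C6, and C6 bears a tert-butyl group placed trans to the oxygen across that double bond. On the other side O9 is bonded to the methylene carbon C5, then comes C1, doubly bonded to C4, and C4 bears a methyl group placed cis to C5. The six atoms C6, C2, O9, C5, C1 and C4 make up the reacting chain. In the rearrangement C6-C4 forms and O9-C5 breaks. C2-O9 rises to a double bond and C5-C1 rises to a double bond, while C6-C2 drops to a single bond and C1-C4 drops to a single bond. The product is an aldehyde with a terminal vinyl group, and C6 and C4 become neighbouring stereocentres.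

The fork lies in the shape of the ring of six atoms at the transition state, the bonds that change being the same in both paths. The boat path gives `[CH2:5]=[CH:1][C@H:4](C)[C@H:6]([CH:2]=[O:9])C(C)(C)C`, the chair path gives `[CH2:5]=[CH:1][C@H:4](C)[C@@H:6]([CH:2]=[O:9])C(C)(C)C`, and the two products are diastereomers that differ in the configuration at C6.

The forecaster reasoned that the cis methyl group on C4 would be forced into a pseudo-axial place in the chair. It thought that this penalty would stay small in an open-chain aliphatic system. The boat, the forecaster argued, would suffer from eclipsing along the ring and from a flagpole-type approach of the groups on the two termini. The forecaster judged that nothing in the molecule would relieve the boat. It reasoned that the pseudo-axial methyl group should bring the two paths somewhat closer, but that the tert-butyl group and the eclipsing should outweigh this. The forecaster expected that the chair path would have the clearly lower barrier.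

A convention for the energies comes in here: unless something else is named, an energy here is an electronic energy at ωB97M-V/def2-TZVP on geometries from B3LYP-D3(BJ)/def2-SVP in the gas phase, and a barrier is counted from the reactant at its lowest located minimum. On the order of the two barriers, the blind forecast that the chair path would have the lower barrier holds: the barrier in electronic energy above the reactant at its lowest located minimum at ωB97M-V/def2-TZVP//B3LYP-D3(BJ)/def2-SVP in the gas phase on the boat path, 38.5 kcal/mol, is higher than that on the chair path, 34.2 kcal/mol. As to the size of the difference, the blind forecast of 4.0 kcal/mol for the gap by which the chair path would lie below the other, both barriers taken in electronic energy above the reactant at its lowest located minimum at ωB97M-V/def2-TZVP//B3LYP-D3(BJ)/def2-SVP in the gas phase, came out 0.3 kcal/mol too small, which counts as a hit. In the calculation, the barrier in electronic energy above the reactant at its lowest located minimum at ωB97M-V/def2-TZVP//B3LYP-D3(BJ)/def2-SVP in the gas phase of the chair path lies 4.3 kcal/mol below that of the boat path. By these barriers the chair path is favoured over the boat path, of the paths computed. The two products can be set side by side as well: the reaction energy in electronic energy between the separate, relaxed molecules of the two sides at ωB97M-V/def2-TZVP//B3LYP-D3(BJ)/def2-SVP in the gas phase on the boat path, -13.4 kcal/mol, and that on the chair path, -13.3 kcal/mol, are about the same.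

The next question is what the two saddle points look like. The optimised boat structure shows C6-C4 at 2.52 Å and O9-C5 at 2.05 Å at the boat transition state. The optimised chair structure has C6-C4 at 2.42 Å and O9-C5 at 2.00 Å at the chair transition state. How far each bond has come needs a definition: by bond order is meant the Wiberg bond order in the IAO basis, by charge the IAO charge, at B3LYP-D3(BJ)/def2-SVP. In the boat O9-C5 is further along than C6-C4 at the boat transition state, and in the chair O9-C5 is further along than C6-C4 at the chair transition state. Along the reaction coordinate the transition state is central in both paths. For the charges, the two paths are about the same in the charge on C6, the charge on O9, the charge on C5 and the charge on C4, all at the transition state. That leaves the two lengths. For the carbon-carbon contact, C6-C4 at the boat transition state, 2.52 Å, is longer than that bond at the chair transition state, 2.42 Å. For the carbon-oxygen contact, O9-C5 at the chair transition state, 2.00 Å, is shorter than that bond at the boat transition state, 2.05 Å. Which C6-C4 distance goes with which barrier?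

In this pair the lower barrier in electronic energy above the reactant at its lowest located minimum at ωB97M-V/def2-TZVP//B3LYP-D3(BJ)/def2-SVP in the gas phase goes with the shorter C6-C4 distance at the transition state.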